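Start with what the forecaster could see, and what stayed hidden. It could see the two drawn structures, the reactant `N/C(=C/CC(=O)O)C(=O)O` and the product `C=CC(N)(C(=O)O)C(=O)O`, the list of bonds that change, and the method that was going to be used. Hidden from it was every number of the calculation. You are in the same position for the next few minutes, so look at the structures with me.

Here is the step with its labels: `N/[C:6](C(=O)O)=[CH:1]/[CH2:8][C:7](=O)O>>N[C:6](C(=O)O)([C:7](=O)O)[CH:1]=[CH2:8]`. What moves? The carboxyl carbon C7 is bonded to the methylene carbon C8 in the reactant. In the product it is bonded to C6, the carbon that also carries the amino group and the other carboxyl group. So C8-C7 breaks and C7-C6 forms. Between these two ends lies C1. The bond C6-C1 drops to a single bond, and C8-C1 rises to a double bond. No other reagent takes part. The reacting atoms C6, C1, C8 and C7 form a ring of four atoms at the transition state.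

How did the forecaster get from this to a barrier? The forecaster reasoned that a carbon group shifting across a three-carbon unit has no easy electronic route open to it. It reasoned that the migrating carbon would have to bridge C6 and C8 with two weak partial bonds, so the barrier should be high. The forecaster thought that the carbonyl group on C7 could spread charge and take something off the cost. It thought as well that the amino and carboxyl groups on C6 should help the incoming bond.

And the look of the transition state? The forecaster argued that the product would give up the conjugation of the reactant, so the step should cost energy. From there the forecaster inferred that the saddle point should lie toward the product side. It expected C7-C6 to be already rather short and C8-C7 to be clearly stretched, and it guessed that both would still be long for carbon-carbon contacts.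

Now the calculation, one item at a time, geometry first. Where do the two bonds begin and end? The optimised structures have a C8-C7 distance of 1.52 Å at the reactant end of the path, and for the new bond a C7-C6 distance of 1.55 Å at the product end of the path. In between, at the saddle point, you find a C7-C6 distance of 2.35 Å at the transition state. On this forming bond, the forecast of 2.15 Å for C7-C6 was 0.20 Å too short. The bond that is being given up shows a C8-C7 distance of 2.16 Å. The forecast of 2.30 Å for C8-C7 was 0.14 Å too long, which counts as a hit.

Lengths are one way to look at a bond; bond orders are another. A word on definitions before you use them: charges are IAO charges and bond orders are Wiberg bond orders in the IAO basis, at B3LYP-D3(BJ)/def2-SVP. How far has each bond come? For the new bond, C7-C6 has made 26% of its change in bond order at the transition state, while for the old one, C8-C7 has made 58% of its change in bond order. For the pair, on average the two forming and breaking bonds stand at 42% of their change in bond order. That brings you to the place of the saddle point along the path: the blind forecast that the transition state would be late does not hold: the transition state is central.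

The two bonds of the three-carbon unit can be read in the same way. The computed values are a bond order of 1.51 for C8-C1 at the transition state and a bond order of 1.29 for C6-C1.

What remains is the height of the climb. You need the convention for energies here: the level is ωB97M-V/def2-TZVP//B3LYP-D3(BJ)/def2-SVP in the gas phase and the energies are given in electronic energy, unless something else is named; a barrier is counted from the minimum at the reactant end of the path. The two ends of the path are separated by a reaction energy of 8.3 kcal/mol in electronic energy between the minima at the two ends of the path at ωB97M-V/def2-TZVP//B3LYP-D3(BJ)/def2-SVP in the gas phase. To reach the four-atom ring, the molecule has to pass a barrier of 85.8 kcal/mol in electronic energy above the minimum at the reactant end of the path at ωB97M-V/def2-TZVP//B3LYP-D3(BJ)/def2-SVP in the gas phase. As to that height, the blind forecast of 48.0 kcal/mol for the barrier in electronic energy above the minimum at the reactant end of the path at ωB97M-V/def2-TZVP//B3LYP-D3(BJ)/def2-SVP in the gas phase was 37.8 kcal/mol too low.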